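`CN1[CH2:3][C:6](C(C)(C)C)=[C:4](C)[CH2:1]1>>Cn1[cH:3][c:6](C(C)(C)C)[c:4](C)[cH:1]1.[H][H]`

`CC(C)[C:6]1=[C:4](C)[CH2:1]N(C)[CH2:3]1>>CC(C)[c:6]1[c:4](C)[cH:1]n(C)[cH:3]1.[H][H]`

Read from left to right, both reactions drawn here are of one class: each is a loss of dihydrogen from a five-membered ring (a 1,4-elimination across the ring).

The single change between the two structures is the group on C6: the tert-butyl member carries a tert-butyl group there, the isopropyl member an isopropyl group. The rest of the drawing is shared. Each starting material is a dihydropyrrole, a five-membered ring of one nitrogen and four carbons, with a methyl group on the nitrogen. Going round the ring from the nitrogen, we meet the methylene carbon C3, then C6, then C4, which bears a methyl group, then the methylene carbon C1, which closes back to the nitrogen. C6 and C4 are joined by the ring's double bond. In both reactions the H3-C3 and C1-H1 bonds break and the H3-H1 bond forms. In the drawn ring product, C3-C6 and C4-C1 are double bonds and C6-C4 is a single bond. The varied group stands on C6, directly next to C3, one of the two carbons that give up a hydrogen; C4 separates it from C1, the other. Each reaction gives dihydrogen and a pyrrole that keeps the methyl group on the nitrogen, the methyl group on C4 and its own group on C6.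

The geometries come from B3LYP-D3(BJ)/def2-SVP for both kinds of energy, the harmonic frequencies from the same level; at 1.0 kcal/mol or less a gap counts as too close to call; the numbers compared are barriers at B3LYP-D3(BJ)/def2-SVP in the gas phase; a barrier means, for both members, the height above the reactant at its lowest located minimum; the free energies are for 298.15 K, each molecule taken as an ideal gas at 1 atm. The barriers in electronic energy are 44.9 kcal/mol for the tert-butyl member and 46.3 kcal/mol for the isopropyl member, a gap of 1.4 kcal/mol with the tert-butyl member as the lower. For the tert-butyl member the barrier in free energy is 41.0 kcal/mol, for the isopropyl member it is 41.8 kcal/mol: 0.8 kcal/mol apart, and so too close to call. The change from electronic energy to free energy moves the tert-butyl member's barrier by -3.9 kcal/mol and the isopropyl member's by -4.5 kcal/mol; taken as the isopropyl member's barrier less the tert-butyl member's, the gap is +1.4 kcal/mol in electronic energy and +0.8 kcal/mol in free energy, a move of 0.6 kcal/mol. For the 245 pairs counted in this class, which 213 reactions make up, the sizes of the moves have these medians: 4.0 kcal/mol for a barrier, 0.3 kcal/mol for a gap; for eight of ten gaps the move is 0.6 kcal/mol or less; counted over the 72 pairs whose gap is called in electronic energy: the same order in free energy in 52, the other order in none, too close to call in 20; this pair is one of those counted. Should a further pair of this class come up, what the gap is in electronic energy serves as the estimate in free energy, and eight of ten stay within 0.6 kcal/mol of that; against a gap's 0.3 kcal/mol, a barrier's own median move is 4.0 kcal/mol: twice as much or more; the 0.6 kcal/mol comes from the spread of the gaps' moves and says nothing of the error of the harmonic treatment. With 0.6 kcal/mol, the move of this pair's gap lies within the allowance of 0.6 kcal/mol; the tert-butyl member has the lower barrier in electronic energy; in free energy the two are too close to call.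

How often such an estimate holds was counted on some computed cases of the class; for further cases it may hold less often.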